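`C/[CH:3]=[CH:8]/[CH:5]=[CH:9]/C#N.C[CH:6]=[O:1]`

Two sigma bonds have to be made in this step, C3-C6 and C9-O1; none is broken outright. The partners are the diene `C/[CH:3]=[CH:8]/[CH:5]=[CH:9]/C#N`, which bears a methyl group on C3 and a cyano group on C9, and the aldehyde `C[CH:6]=[O:1]`, whose carbonyl unit is C6-O1. With labels the whole change is written `C/[CH:3]=[CH:8]/[CH:5]=[CH:9]/C#N.C[CH:6]=[O:1]>>C[C@@H:3]1[CH:8]=[CH:5][C@H:9](C#N)[O:1][C@@H:6]1C`. In the drawn structures C3-C8 drops to a single bond, C5-C9 drops to a single bond, and C6-O1 drops to a single bond, while C8-C5 rises to a double bond. The product `C[C@@H]1C=C[C@H](C#N)O[C@@H]1C` is a six-membered ring with one oxygen atom in it.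

At the saddle point the reacting atoms form a ring of six atoms, and the approach is endo. That saddle point, and the minima on both sides of it, were optimised at B3LYP-D3(BJ)/def2-SVP in the gas phase; every other level discussed below is a single point on those geometries.

What remains open is a matter of numbers. How high is the barrier at the level of the geometries? What do the other four levels give for it? And what does each give for the reaction energy?

A convention is needed at this point: what follows is electronic energy at B3LYP-D3(BJ)/def2-SVP in the gas phase wherever nothing else is named, with each barrier counted from the separated molecules. For the cycloaddition the calculation yields a barrier in electronic energy above the separated molecules at B3LYP-D3(BJ)/def2-SVP in the gas phase that comes to 25.8 kcal/mol. The second level in the series gives a barrier in electronic energy above the separated molecules at B3LYP/6-31G(d)//B3LYP-D3(BJ)/def2-SVP in the gas phase that comes to 33.8 kcal/mol. The single points of the third level return a barrier in electronic energy above the separated molecules at B3LYP-D3(BJ)/6-31G(d)//B3LYP-D3(BJ)/def2-SVP in the gas phase that comes to 25.4 kcal/mol. Next comes a barrier in electronic energy above the separated molecules at ωB97X-D/6-311+G(d,p)//B3LYP-D3(BJ)/def2-SVP in the gas phase that comes to 30.5 kcal/mol. The fifth level gives a barrier in electronic energy above the separated molecules at ωB97X-D/def2-TZVP//B3LYP-D3(BJ)/def2-SVP in the gas phase that comes to 31.9 kcal/mol.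

The reaction energies are taken in the same order. At the level of the geometries the ring closure has a reaction energy of -15.2 kcal/mol in electronic energy between the separate, relaxed molecules of the two sides at B3LYP-D3(BJ)/def2-SVP in the gas phase. The two single-point sets that come next give a reaction energy of -7.3 kcal/mol in electronic energy between the separate, relaxed molecules of the two sides at B3LYP/6-31G(d)//B3LYP-D3(BJ)/def2-SVP in the gas phase and a reaction energy of -14.8 kcal/mol in electronic energy between the separate, relaxed molecules of the two sides at B3LYP-D3(BJ)/6-31G(d)//B3LYP-D3(BJ)/def2-SVP in the gas phase. The remaining two give a reaction energy of -16.9 kcal/mol in electronic energy between the separate, relaxed molecules of the two sides at ωB97X-D/6-311+G(d,p)//B3LYP-D3(BJ)/def2-SVP in the gas phase and a reaction energy of -16.0 kcal/mol in electronic energy between the separate, relaxed molecules of the two sides at ωB97X-D/def2-TZVP//B3LYP-D3(BJ)/def2-SVP in the gas phase.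

There remain the shifts of the barrier against the level of the geometries. In electronic energy in the gas phase, the change from B3LYP-D3(BJ)/def2-SVP to B3LYP/6-31G(d)//B3LYP-D3(BJ)/def2-SVP raises the barrier, counted from the separated molecules, by 8.0 kcal/mol. In electronic energy in the gas phase, the change from B3LYP-D3(BJ)/def2-SVP to B3LYP-D3(BJ)/6-31G(d)//B3LYP-D3(BJ)/def2-SVP moves the barrier, counted from the separated molecules, by 0.4 kcal/mol, which counts as about the same. In electronic energy in the gas phase, the change from B3LYP-D3(BJ)/def2-SVP to ωB97X-D/6-311+G(d,p)//B3LYP-D3(BJ)/def2-SVP raises the barrier, counted from the separated molecules, by 4.7 kcal/mol. In electronic energy in the gas phase, the change from B3LYP-D3(BJ)/def2-SVP to ωB97X-D/def2-TZVP//B3LYP-D3(BJ)/def2-SVP raises the barrier, counted from the separated molecules, by 6.1 kcal/mol.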